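The question asks which bonds change in `CCOc1ccc([C:2]2=[CH:10][C:3](=[O:8])[C:5](=[O:7])[O:4]2)cc1>>CCOc1ccc([C:2]([CH:10]=[C:3]=[O:8])=[O:4])cc1.[C-:5]#[O+:7]` and how high the barrier of this step is. Two bonds have to break, O4-C5 and C5-C3, and no bond has to form between atoms that are apart in the reactant. The reactant `CCOc1ccc([C:2]2=[CH:10][C:3](=[O:8])[C:5](=[O:7])[O:4]2)cc1` holds a five-membered ring. Read along it from C2: C2 to C10 is a double bond, and C10 to C3, C3 to C5, C5 to O4 and O4 to C2 are single bonds. C2 carries the para-ethoxyphenyl group, C10 carries the one ring hydrogen, C3 carries O8 and C5 carries O7, so C3 and C5 are neighbouring carbonyl carbons, and O4 with C5 makes up an ester link. The two bonds that have to break are the two that hold C5 in the ring. Break them, and C5 stays bonded to O7 alone. C5-O7 rises to a triple bond, and this fragment is carbon monoxide, `[C-]#[O+]`. O4 now has C2 as its sole neighbour, and O4-C2 rises to a double bond. C10-C2 drops to a single bond, and C3-C10 rises to a double bond. C3 then carries two double bonds, one to C10 and one to O8, which is the ketene unit of `CCOc1ccc([C:2](=[O:4])[CH:10]=[C:3]=[O:8])cc1`. That open chain runs from the aryl ring through C2, bearing O4, and C10, bearing its hydrogen, to C3, bearing O8. The step thus has one reactant and two products: the ring opens and the molecule comes apart into two fragments.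

Each number in a solvent rests on single points at the gas-phase geometries, in electronic energy at B3LYP-D3(BJ)/def2-SVP, and is set against the gas phase; the barrier is counted from the minimum at the reactant end of the path; up to 0.5 kcal/mol counts as about the same. The calculation finds a barrier of 29.1 kcal/mol in the gas phase. With the conductor-like model, acetonitrile raises the barrier by 3.7 kcal/mol; toluene raises it by 2.0 kcal/mol. With SMD, acetonitrile raises the barrier by 4.9 kcal/mol; toluene raises it by 3.1 kcal/mol. For acetonitrile SMD leaves the barrier 1.2 kcal/mol above the conductor-like model's, the larger of the two gaps between the models. Charges are IAO charges. The labelled atoms are the ring atoms C2, C10, C3, C5 and O4 of the reactant and its two carbonyl oxygens O7 and O8; at them O4-C5 and C5-C3 break, O4-C2 and C3-C10 rise to double bonds, C10-C2 drops to a single bond and C5-O7 rises to a triple bond. The labelled atoms bear about as much charge, whatever its sign, at the transition state as at the reactant end of the path. Of every 100 steps computed alike whose labelled atoms bear about as much charge, signs aside, at the transition state, acetonitrile in the conductor-like model lowers the barrier in 46, leaves it about the same in 36 and raises it in 18: this step is one of the 18 with the higher barrier; in SMD acetonitrile raises this step's barrier.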